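Groups first, as drawn in `Cl/[CH:4]=[CH:7]/[CH:8]=[CH2:5].O=C[C:1](Cl)=[CH2:9]>>O=C[C@@:1]1(Cl)[C@H:4](Cl)[CH:7]=[CH:8][CH2:5][CH2:9]1`: on the four-carbon chain C4 bears a chlorine and C5 is a methylene end, while on the other partner C1 bears a chlorine and the formyl group and C9 is a methylene end.

As drawn, from left to right, this step is a Diels-Alder reaction.

C5-C9 and C4-C1 form, and the product has a six-membered ring. C8-C7 rises to a double bond, while C5-C8, C7-C4 and C9-C1 each drop to a single bond. At the saddle point in the calculation the reacting atoms form a ring of six atoms, exo with formyl as the reference group and s-cis at the carbonyl group on C1.

The forecaster reasoned that the formyl group and the chlorine on C1 would make the dienophile a good electron acceptor, and it thought the chlorine on C4 would perturb the diene only weakly. It reasoned that a quaternary C1 bonded to a chlorine-bearing C4 should raise the barrier above that of a plain butadiene and acrolein addition, and it expected the extra activation from the chlorine on C1 to offset part of that. The forecaster reasoned that trading two pi bonds for two new single bonds should release the energy of a normal ring closure, and it expected the quaternary centre and the eclipsed chlorines to take some of that back.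

Now the energies: unless something else is named, an energy here is an electronic energy at ωB97M-V/def2-TZVP on geometries from B3LYP-D3(BJ)/def2-SVP in the gas phase and a barrier is counted from the separated molecules. The calculation arrives at a barrier that comes to 16.0 kcal/mol above the separated molecules, in electronic energy at ωB97M-V/def2-TZVP//B3LYP-D3(BJ)/def2-SVP in the gas phase. On the climb, the blind forecast of 21.0 kcal/mol for the barrier in electronic energy above the separated molecules at ωB97M-V/def2-TZVP//B3LYP-D3(BJ)/def2-SVP in the gas phase turned out 5.0 kcal/mol too high.

The count can also start from the complex that the two partners form. That start leads to a barrier that comes to 18.6 kcal/mol above the complex of the two partners, in electronic energy at ωB97M-V/def2-TZVP//B3LYP-D3(BJ)/def2-SVP in the gas phase. The gap between the two zeros is worth a separate note, on the level used for the geometries. Counted from the complex of the two partners the barrier in electronic energy at B3LYP-D3(BJ)/def2-SVP in the gas phase is 4.6 kcal/mol higher than counted from the separated molecules. The depth of the complex is no sharp number here: in a double-zeta basis close partners borrow each other's basis functions, and that lowers both the complex and the transition state by a few kcal/mol against the separated molecules.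

Next comes the level of theory, with the geometries kept fixed. The barrier in electronic energy above the separated molecules in the gas phase, always with the saddle point and the minima on both sides as optimised at B3LYP-D3(BJ)/def2-SVP, comes to 7.9 kcal/mol at B3LYP-D3(BJ)/def2-SVP, 18.2 kcal/mol at B3LYP/6-31G(d), 8.8 kcal/mol at PBE0-D3(BJ)/def2-TZVP, 13.3 kcal/mol at ωB97X-D/def2-SVP and 16.0 kcal/mol at ωB97M-V/def2-TZVP. Taking the shifts one at a time, going from B3LYP-D3(BJ)/def2-SVP to B3LYP/6-31G(d)//B3LYP-D3(BJ)/def2-SVP, in electronic energy in the gas phase, raises the barrier, counted from the separated molecules, by 10.3 kcal/mol. Next, going from B3LYP-D3(BJ)/def2-SVP to ωB97X-D/def2-SVP//B3LYP-D3(BJ)/def2-SVP, in electronic energy in the gas phase, raises the barrier, counted from the separated molecules, by 5.4 kcal/mol. Then, going from B3LYP-D3(BJ)/def2-SVP to PBE0-D3(BJ)/def2-TZVP//B3LYP-D3(BJ)/def2-SVP, in electronic energy in the gas phase, moves the barrier, counted from the separated molecules, by 0.9 kcal/mol: the two values count as about the same.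

Solvent comes last, in four variants. Going from the gas phase to a conductor-like polarizable continuum model of acetonitrile at B3LYP-D3(BJ)/def2-SVP, in electronic energy, moves the barrier, counted from the separated molecules, by 0.4 kcal/mol: the two values count as about the same, and going from the gas phase to the SMD (solvation model based on density) continuum model of acetonitrile at B3LYP-D3(BJ)/def2-SVP, in electronic energy, lowers the barrier, counted from the separated molecules, by 1.1 kcal/mol. For the other solvent, going from the gas phase to a conductor-like polarizable continuum model of toluene at B3LYP-D3(BJ)/def2-SVP, in electronic energy, moves the barrier, counted from the separated molecules, by 0.2 kcal/mol: the two values count as about the same, and going from the gas phase to the SMD (solvation model based on density) continuum model of toluene at B3LYP-D3(BJ)/def2-SVP, in electronic energy, moves the barrier, counted from the separated molecules, by 0.5 kcal/mol: the two values count as about the same.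

The step ends at the ring `O=C[C@]1(Cl)CCC=C[C@H]1Cl`. The calculation reaches a reaction energy of -46.3 kcal/mol between the separate, relaxed molecules of the two sides, in electronic energy at ωB97M-V/def2-TZVP//B3LYP-D3(BJ)/def2-SVP in the gas phase. The blind forecast of -34.0 kcal/mol for the reaction energy in electronic energy between the separate, relaxed molecules of the two sides at ωB97M-V/def2-TZVP//B3LYP-D3(BJ)/def2-SVP in the gas phase turned out 12.3 kcal/mol too high. The path itself has a reaction energy of -43.1 kcal/mol between the minima at the two ends of the path, in electronic energy at ωB97M-V/def2-TZVP//B3LYP-D3(BJ)/def2-SVP in the gas phase. The optimised structures alone have a reaction energy of -40.3 kcal/mol between the minima at the two ends of the path, in electronic energy at B3LYP-D3(BJ)/def2-SVP in the gas phase.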